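Only the drawn step lay before the forecaster: `N#Cc1cc2c(cc1[S@:3]([CH2:6][CH:1]=[CH2:5])=[O:8])CCN2C(=O)Nc1cccnc1>>N#Cc1c(cc2c(c1)N(CC2)C(Nc1cnccc1)=O)[S:3][O:8][CH2:5][CH:1]=[CH2:6]`. It also knew which bonds change, and it saw no computed number. In the reactant, S3 carries the aryl ring, O8 and the allyl carbon C6, and C1 joins C6 to the terminal alkene carbon C5. In the product, O8 links S3 to C5, and C6 is the terminal alkene carbon. Between the two drawings C5-O8 forms and C6-S3 breaks, C1-C6 rises to a double bond, and C5-C1 and S3-O8 each drop to a single bond. A cyano group sits on the aryl ring next to the sulfur. The aryl ring is fused to a five-membered ring whose nitrogen carries a urea group ending in a pyridine ring. The reaction is a [2,3]-sigmatropic shift of an allyl sulfoxide.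

The forecaster expected the step to be uphill, because a strong semipolar sulfinyl bond should give way to a weak sulfur-oxygen single bond. The new carbon-oxygen bond should make up for this only in part. The forecaster concluded that an uphill step should have a fairly late transition state resembling the product. The forecaster inferred that C6-S3 should be strongly stretched there. It expected C5-O8 to be long but clearly advancing. The forecaster judged that the aryl ring would lower the barrier only slightly, since its effects on sulfur and oxygen should largely cancel. The forecaster assumed that the urea and pyridine parts would act as spectators. The forecaster judged the height of the barrier by how readily it thought such shifts go, and it reasoned that an electronic barrier should stand a little above a free-energy-like figure.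

For the energies, the zero is the minimum on the reactant side, with gas-phase electronic energy, if nothing else is said. Both energies and geometries were computed with a neural network potential, OrbMol v2. On the balance between the two sides, the computation yields a reaction energy that comes to 1.7 kcal/mol between the two end minima. The step itself requires a 24.9 kcal/mol barrier. The blind forecast of 22.0 kcal/mol for the barrier ended up 2.9 kcal/mol too low. The path was traced from a single initial conformer.

Now the bonds, where GFN2-xTB yielded the Wiberg bond orders. Among the bonds that change their order, the computed saddle point shows an S3-O8 bond order of 1.59 at the saddle point, a C1-C6 bond order of 1.52 and a C5-C1 bond order of 1.42. The two bonds drawn as forming and breaking carry a C5-O8 bond order of 0.36 and a C6-S3 bond order of 0.33. The new bond to oxygen shows C5-O8 measuring 1.44 Å at the path's product end and C5-O8 measuring 1.99 Å in the transition state. The guess of 2.10 Å for C5-O8 ended up 0.11 Å too long. The carbon-sulfur bond shows C6-S3 measuring 1.84 Å at the reactant end and C6-S3 measuring 2.44 Å at the transition state. The forecast of 2.35 Å for C6-S3 came out 0.09 Å too short. The potential was fitted to ωB97M-V/def2-TZVPD. The energy of the saddle point was lowered by three tenths of a kcal/mol, to agree with DFT on similar steps.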